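What number is the barrier of the step `CO[C:2]([O:7][C@@H:6](c1cccc(Cl)c1)[CH:8]=[CH2:3])=[CH2:5]>>CO[C:2](=[O:7])[CH2:5][CH2:3]/[CH:8]=[CH:6]/c1cccc(Cl)c1`, and how does that number vary with the kind of energy and with the starting point of the count?

C5-C3 forms and O7-C6 breaks. C2-O7 rises to a double bond and C6-C8 rises to a double bond, while C5-C2 drops to a single bond and C8-C3 drops to a single bond. The step drawn here, read from left to right, is a Claisen-type [3,3]-sigmatropic rearrangement of an allyl vinyl or allyl aryl ether, sulfide or amine. In the drawn reactant, O7 links C2 to C6, C5 is the methylene end on C2, and C3 is the methylene end on C8. The methoxy group stays on C2 throughout, and the chlorinated phenyl ring stays on C6. At the saddle point the reacting atoms form a ring of six atoms, in the shape of a boat.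

How high does that saddle point stand above the reactant? What becomes of the number from one kind of energy to the next? From which minimum does the count begin? And where does the step end?

Energies are given in electronic energy at ωB97M-V/def2-TZVP//B3LYP-D3(BJ)/def2-SVP in the gas phase, unless something else is named, and a barrier is counted from the reactant at its lowest located minimum. The climb to the saddle point is, in the calculation, a barrier in electronic energy above the reactant at its lowest located minimum at ωB97M-V/def2-TZVP//B3LYP-D3(BJ)/def2-SVP in the gas phase that comes to 25.0 kcal/mol.

Zero-point energy is the first term to enter, and with it the saddle point stands at a barrier in electronic energy with zero-point energy above the reactant at its lowest located minimum at ωB97M-V/def2-TZVP//B3LYP-D3(BJ)/def2-SVP in the gas phase that comes to 23.6 kcal/mol. For the same term, going from electronic energy to electronic energy with zero-point energy at B3LYP-D3(BJ)/def2-SVP in the gas phase lowers the barrier, counted from the reactant at its lowest located minimum, by 1.4 kcal/mol.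

The enthalpy of activation is the heat content of the transition state minus that of the reactant, with the zero-point and thermal energy of both included. The computed value is a barrier in enthalpy above the reactant at its lowest located minimum at ωB97M-V/def2-TZVP//B3LYP-D3(BJ)/def2-SVP in the gas phase that comes to 23.4 kcal/mol. For this kind of energy, going from electronic energy to enthalpy at B3LYP-D3(BJ)/def2-SVP in the gas phase lowers the barrier, counted from the reactant at its lowest located minimum, by 1.6 kcal/mol.

Free energy comes next, and the step has a barrier in free energy (harmonic, 1 atm) above the reactant at its lowest located minimum at ωB97M-V/def2-TZVP//B3LYP-D3(BJ)/def2-SVP in the gas phase that comes to 24.3 kcal/mol. For this kind too there is a shift to state: going from electronic energy to free energy (harmonic, 1 atm) at B3LYP-D3(BJ)/def2-SVP in the gas phase moves the barrier, counted from the reactant at its lowest located minimum, by 0.7 kcal/mol, which counts as about the same.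

The treatment of the low modes is the following choice, and the treatment after Grimme brings a barrier in free energy (low modes after Grimme, 1 atm) above the reactant at its lowest located minimum at ωB97M-V/def2-TZVP//B3LYP-D3(BJ)/def2-SVP in the gas phase that comes to 23.9 kcal/mol. Its shift reads the same way: going from electronic energy to free energy (low modes after Grimme, 1 atm) at B3LYP-D3(BJ)/def2-SVP in the gas phase lowers the barrier, counted from the reactant at its lowest located minimum, by 1.1 kcal/mol.

The standard state remains. The harmonic treatment with the other standard state gives a barrier in free energy (harmonic, 1 M) above the reactant at its lowest located minimum at ωB97M-V/def2-TZVP//B3LYP-D3(BJ)/def2-SVP in the gas phase that comes to 24.3 kcal/mol. The treatment after Grimme with that standard state gives a barrier in free energy (low modes after Grimme, 1 M) above the reactant at its lowest located minimum at ωB97M-V/def2-TZVP//B3LYP-D3(BJ)/def2-SVP in the gas phase that comes to 23.9 kcal/mol.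

From where is the count made? Each barrier so far starts at the reactant at its lowest located minimum. The minimum at the reactant end of the path is a starting point of its own, and from it the climb is a barrier in electronic energy above the minimum at the reactant end of the path at ωB97M-V/def2-TZVP//B3LYP-D3(BJ)/def2-SVP in the gas phase that comes to 22.7 kcal/mol.

Where does the step lead? The path has a reaction energy of -40.8 kcal/mol in electronic energy between the minima at the two ends of the path at B3LYP-D3(BJ)/def2-SVP in the gas phase. It also has a reaction energy of -40.1 kcal/mol in electronic energy between the minima at the two ends of the path at ωB97M-V/def2-TZVP//B3LYP-D3(BJ)/def2-SVP in the gas phase.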